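The question is how high the barrier of the reaction `C1CC12[CH:6]=[CH:3][CH:8]=[CH:7]2.N#C[C:1]#[C:5]C#N>>N#C[C:1]1=[C:5](C#N)[C@H:7]2C3(CC3)[C@@H:6]1[CH:3]=[CH:8]2` stands, and how far that number differs from one level of theory to another.

Two bonds have to be made, C6-C1 and C7-C5, and no bond between two atoms is lost. The four carbons C6, C3, C8 and C7 make up the diene of the five-membered ring, with C6 and C7 at its ends. C1 and C5 are the two carbons of the triple bond, and each carries a cyano group. C1-C5 drops to a double bond. C6-C3 drops to a single bond. C8-C7 drops to a single bond. C3-C8 rises to a double bond. The carbon between C6 and C7 carries the three-membered ring, which stands unchanged in the product. In the product, C6, C1, C5, C7, C8 and C3 make a six-membered ring, bridged by that carbon. The step drawn here, read from left to right, is a Diels-Alder reaction with an alkyne as the dienophile.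

The saddle point and the minima on both sides were optimised at B3LYP-D3(BJ)/def2-SVP, and at the saddle point the reacting atoms form a ring of six atoms. Every other level here is a single point on those structures. Two things are open. How high does the saddle point stand above the separated molecules at each level? And what does each level give for the energy of the whole reaction?

Unless something else is named, barriers are counted from the separated molecules and given in electronic energy, in the gas phase, at B3LYP-D3(BJ)/def2-SVP. The calculation gives a 7.0 kcal/mol barrier in electronic energy above the separated molecules at B3LYP-D3(BJ)/def2-SVP in the gas phase. The first single point returns a 14.9 kcal/mol barrier in electronic energy above the separated molecules at B3LYP/6-31G(d)//B3LYP-D3(BJ)/def2-SVP in the gas phase. The second brings a 9.0 kcal/mol barrier in electronic energy above the separated molecules at B3LYP-D3(BJ)/def2-TZVP//B3LYP-D3(BJ)/def2-SVP in the gas phase. With the third comes a 3.8 kcal/mol barrier in electronic energy above the separated molecules at PBE0-D3(BJ)/def2-SVP//B3LYP-D3(BJ)/def2-SVP in the gas phase.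

Now the product side, with the levels in the same order. The optimised structures yield a reaction energy that comes to -36.6 kcal/mol in electronic energy between the separate, relaxed molecules of the two sides at B3LYP-D3(BJ)/def2-SVP in the gas phase. The first single point returns a reaction energy that comes to -28.7 kcal/mol in electronic energy between the separate, relaxed molecules of the two sides at B3LYP/6-31G(d)//B3LYP-D3(BJ)/def2-SVP in the gas phase. The second brings a reaction energy that comes to -31.4 kcal/mol in electronic energy between the separate, relaxed molecules of the two sides at B3LYP-D3(BJ)/def2-TZVP//B3LYP-D3(BJ)/def2-SVP in the gas phase. With the third comes a reaction energy that comes to -47.8 kcal/mol in electronic energy between the separate, relaxed molecules of the two sides at PBE0-D3(BJ)/def2-SVP//B3LYP-D3(BJ)/def2-SVP in the gas phase.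

How far does each barrier lie from the number at the level of the optimisation? Taking the first single point, set against B3LYP-D3(BJ)/def2-SVP, B3LYP/6-31G(d)//B3LYP-D3(BJ)/def2-SVP raises the barrier, counted from the separated molecules, by 7.9 kcal/mol; both barriers are in electronic energy in the gas phase. For the second, set against B3LYP-D3(BJ)/def2-SVP, B3LYP-D3(BJ)/def2-TZVP//B3LYP-D3(BJ)/def2-SVP raises the barrier, counted from the separated molecules, by 2.0 kcal/mol; both barriers are in electronic energy in the gas phase. For the third, set against B3LYP-D3(BJ)/def2-SVP, PBE0-D3(BJ)/def2-SVP//B3LYP-D3(BJ)/def2-SVP lowers the barrier, counted from the separated molecules, by 3.2 kcal/mol; both barriers are in electronic energy in the gas phase. Outside that comparison, ωB97M-V/def2-TZVP, which benchmarks usually find more accurate, gives this step a barrier of 10.7 kcal/mol and a reaction energy of -41.7 kcal/mol on the same geometries.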